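In `CO[B:5](OC)[CH2:4][CH:9]=[CH2:1].FC(F)[CH:8]=[O:6]>>CO[B:5](OC)[O:6][C@@H:8](C(F)F)[CH2:1][CH:9]=[CH2:4]` the bonds to make are C1-C8 and B5-O6, and the bond to break is C4-B5. As drawn, from left to right, this step is an allylboration of an aldehyde. Two neutral molecules go in and one comes out, with every atom kept.

The boron partner is `[CH2:1]=[CH:9][CH2:4][B:5](OC)OC`. Its boron, B5, carries two methoxy groups and one carbon, C4. C4 is a methylene carbon joined to C9, and C9 carries one hydrogen and a double bond to C1, the terminal methylene end. A chain of three carbons, C4, C9 and C1, therefore hangs from boron by C4, and its alkene sits at the other end. The second partner is `[O:6]=[CH:8]C(F)F`, an aldehyde. Its carbonyl carbon, C8, carries one hydrogen and a difluoromethyl group and is double-bonded to the oxygen O6. Neither molecule holds a ring as drawn.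

The carbon C1 bonds to C8, and O6 bonds to B5. C1-C9 drops to a single bond, C9-C4 rises to a double bond, and O6-C8 drops to a single bond. At the saddle point the reacting atoms form a ring of six atoms, a chair, running B5, O6, C8, C1, C9, C4.

The product is `[CH2:4]=[CH:9][CH2:1][C@@H:8]([O:6][B:5](OC)OC)C(F)F`. C8 is now a stereocentre bearing hydrogen, the difluoromethyl group, O6 and C1; B5 bears three oxygens; and C4 is the new methylene end of the alkene.

On geometries from B3LYP-D3(BJ)/def2-SVP throughout: electronic energies in the gas phase, with barriers from the complex of the two partners. From the separated molecules this step's barrier at B3LYP-D3(BJ)/def2-SVP reads -2.0 kcal/mol: the minus sign means that the saddle point lies below them; they first bind to a complex 9.6 kcal/mol below them, and from that complex the barriers here are counted. One caution: in a basis of this size each partner borrows the other's basis functions once the two are close, which lowers the complex and the transition state by a few kcal/mol against the separated molecules (basis-set superposition). 7.6 kcal/mol at B3LYP-D3(BJ)/def2-SVP, 10.4 kcal/mol at ωB97M-V/def2-TZVP: this step's barrier moves by +2.8 kcal/mol between the two. Eight of ten of the 112 steps of its class computed alike show a move between +2.6 kcal/mol and +4.8 kcal/mol, with a median of +3.5 kcal/mol: this step lies inside that span. What to allow for on a next step of this class computed alike: 1.3 kcal/mol around the barrier at B3LYP-D3(BJ)/def2-SVP with the class's median added, as in eight of ten or more of these steps. On this step itself 7.6 kcal/mol with the median added gives 11.1 kcal/mol, 0.7 kcal/mol from the 10.4 kcal/mol at ωB97M-V/def2-TZVP: within that allowance; taken as it is, the barrier at B3LYP-D3(BJ)/def2-SVP misses that at ωB97M-V/def2-TZVP by 2.8 kcal/mol; this step is one of the 112 steps counted.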